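I start where the forecaster started, with the drawing alone: `C/C=C/[CH:6]=[CH:2]\[CH:4]=[C:3](\C)[CH3:5]>>C/C=C/[CH2:6]/[CH:2]=[CH:4]\[C:3](C)=[CH2:5]`. The forecaster pictured H5 moving over the chain from C5 to C6 with partial bonds to both carbons. I read the drawing myself before going on. H5 sits on C5, and C5 is a methyl carbon on C3. C3 is joined to C4, C4 to C2 and C2 to C6. C6 carries the propenyl end.

The step drawn here, read from left to right, is a [1,5]-sigmatropic hydrogen shift.

So H5-C6 forms and H5-C5 breaks. On the way C5-C3 rises to a double bond and C4-C2 rises to a double bond. C3-C4 drops to a single bond and C2-C6 drops to a single bond. That settles the bookkeeping.

Now the forecaster's reasoning. The forecaster reasoned that the reactant was one conjugated triene. It reasoned that the product would keep only a diene and an isolated alkene. It expected that loss of conjugation to make the step uphill. It also thought a terminal methylene on C3 would be a less substituted alkene than the one it replaced. An uphill step should shift the transition state toward the product. The forecaster concluded that the transition state would be late. It expected the breaking bond H5-C5 to be stretched further than the forming bond H5-C6. The forecaster reasoned that the barrier would come from the hydrogen's partial bonds to two carbons. It expected a distorted pi system to add to that cost. It thought the conjugation given up and the methyl on C3 would push the barrier slightly upward.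

I turn to the calculation and take the geometry one bond at a time. The breaking bond comes up for inspection. The reactant side gives H5-C5 measuring 1.10 Å at the reactant end of the path. The saddle point has H5-C5 measuring 1.44 Å at the transition state. The forecast of 1.45 Å for H5-C5 came out 0.01 Å too long, which counts as a hit.

The forming bond is next. The product side gives H5-C6 measuring 1.10 Å at the product end of the path. The saddle point has H5-C6 measuring 1.45 Å at the transition state. The forecast of 1.38 Å for H5-C6 came out 0.07 Å too short, which counts as a hit. H5-C6 at the transition state, 1.45 Å, and H5-C5, 1.44 Å, are about the same.

How far has each bond come? I need a yardstick. By bond order is meant the Wiberg bond order in the IAO basis, by charge the IAO charge, at B3LYP-D3(BJ)/def2-SVP. The two bonds to the migrating atom stand with H5-C6 with a bond order of 0.45 at the transition state and H5-C5 with a bond order of 0.46. Along the chain I read C5-C3 with a bond order of 1.40 and C4-C2 with a bond order of 1.54. The other pair has C3-C4 with a bond order of 1.35 and C2-C6 with a bond order of 1.28. Now the progress. H5-C6 stands at 48% of its change in bond order, and H5-C5 stands at 53% of its change in bond order. The two forming and breaking bonds have made 50% of their change in bond order on average. The blind forecast that the transition state would be late does not hold: the transition state is central. At the transition state, H5-C5 and H5-C6 are about equally far along. Along the path H5-C5 and H5-C6 change together, and the path has a single stage.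

One more look, at the charges. The migrating atom has 0.14 e on H5 at the reactant end of the path and 0.14 e on H5 at the transition state. For the carbon it leaves I find -0.39 e on C5 at the reactant end of the path and -0.35 e on C5 at the transition state. For the carbon it reaches I find -0.15 e on C6 at the reactant end of the path and -0.22 e on C6 at the transition state.

Last, the energy. Barriers are counted from the reactant at its lowest located minimum; unless something else is named they are given in electronic energy, in the gas phase, at ωB97M-V/def2-TZVP//B3LYP-D3(BJ)/def2-SVP. For the whole step I read an 8.2 kcal/mol reaction energy in electronic energy between the separate, relaxed molecules of the two sides at ωB97M-V/def2-TZVP//B3LYP-D3(BJ)/def2-SVP in the gas phase. Then the climb. With the saddle point and the minima on both sides kept as optimised at B3LYP-D3(BJ)/def2-SVP, the barrier in electronic energy above the reactant at its lowest located minimum in the gas phase comes to 43.0 kcal/mol at B3LYP-D3(BJ)/def2-SVP, 44.3 kcal/mol at B3LYP-D3(BJ)/def2-TZVP, 45.3 kcal/mol at M06-2X/def2-TZVP, 43.4 kcal/mol at ωB97X-D/def2-SVP and 44.6 kcal/mol at ωB97M-V/def2-TZVP. The blind forecast of 37.0 kcal/mol for the barrier in electronic energy above the reactant at its lowest located minimum at ωB97M-V/def2-TZVP//B3LYP-D3(BJ)/def2-SVP in the gas phase came out 7.6 kcal/mol too low.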